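`CC[C:5]#[N+:1][S-:3].c1csc([CH:4]=[O:8])c1`

On the left of the reaction stand two small molecules. One carries an ethyl group on C5, and C5 is drawn triple-bonded to N1; N1 bears the formal positive charge and is joined to the terminal sulfur S3, which bears the formal negative charge. The other has a thiophene ring on the aldehyde carbon C4, which is double-bonded to O8. The reaction as drawn is `CC[C:5]#[N+:1][S-:3].c1csc([CH:4]=[O:8])c1>>CC[C:5]1=[N:1][S:3][O:8][C@H:4]1c1cccs1`. Reading the two sides against each other, C5-C4 forms and S3-O8 forms. C4-O8 drops to a single bond, and C5-N1 is drawn triple on the left and double on the right. The product carries a five-membered ring.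

The step drawn here, read from left to right, is a 1,3-dipolar cycloaddition of a nitrile sulfide to a carbonyl group. This way round is one of two ways in which these two partners could add; calculation alone does not settle which way such partners take in an experiment.

How high is the barrier of this step? And what becomes of that number when the kind of energy or the level of theory is varied on one and the same saddle point?

Unless something else is named, barriers are counted from the separated molecules and given in electronic energy, in the gas phase, at ωB97M-V/def2-TZVP//B3LYP-D3(BJ)/def2-SVP. For this step the calculation finds a barrier that comes to 18.4 kcal/mol above the separated molecules, in electronic energy at ωB97M-V/def2-TZVP//B3LYP-D3(BJ)/def2-SVP in the gas phase. The next kind of energy carries the zero-point term, and here the saddle point stands at a barrier that comes to 19.4 kcal/mol above the separated molecules, in electronic energy with zero-point energy at ωB97M-V/def2-TZVP//B3LYP-D3(BJ)/def2-SVP in the gas phase. Enthalpy comes next, with a barrier that comes to 18.7 kcal/mol above the separated molecules, in enthalpy at ωB97M-V/def2-TZVP//B3LYP-D3(BJ)/def2-SVP in the gas phase.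

The free energy of activation is the difference in free energy between the saddle point and the separated starting molecules, the quantity that enters the rate constant. The harmonic treatment places it at a barrier that comes to 32.6 kcal/mol above the separated molecules, in free energy (harmonic, 1 atm) at ωB97M-V/def2-TZVP//B3LYP-D3(BJ)/def2-SVP in the gas phase. A separate treatment of the low modes brings a barrier that comes to 33.3 kcal/mol above the separated molecules, in free energy (low modes after Grimme, 1 atm) at ωB97M-V/def2-TZVP//B3LYP-D3(BJ)/def2-SVP in the gas phase. The standard state is the remaining choice. The harmonic treatment then comes to a barrier that comes to 30.8 kcal/mol above the separated molecules, in free energy (harmonic, 1 M) at ωB97M-V/def2-TZVP//B3LYP-D3(BJ)/def2-SVP in the gas phase. The low-mode treatment stands at a barrier that comes to 31.4 kcal/mol above the separated molecules, in free energy (low modes after Grimme, 1 M) at ωB97M-V/def2-TZVP//B3LYP-D3(BJ)/def2-SVP in the gas phase.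

The discussion now returns to electronic energy, keeps the structures fixed and varies the level of theory. Level after level on the same structures (the saddle point and the minima on both sides, from B3LYP-D3(BJ)/def2-SVP), the barrier in electronic energy above the separated molecules in the gas phase reads 14.2 kcal/mol at B3LYP-D3(BJ)/def2-SVP, 20.8 kcal/mol at M06-2X/def2-TZVP, 20.0 kcal/mol at ωB97X-D/6-311+G(d,p), 20.7 kcal/mol at ωB97X-D/def2-TZVP and 18.4 kcal/mol at ωB97M-V/def2-TZVP. Taking the geometry's own level as the reference, from B3LYP-D3(BJ)/def2-SVP to M06-2X/def2-TZVP//B3LYP-D3(BJ)/def2-SVP the barrier, counted from the separated molecules, rises by 6.6 kcal/mol; both barriers are in electronic energy in the gas phase. In the next comparison, from B3LYP-D3(BJ)/def2-SVP to ωB97X-D/6-311+G(d,p)//B3LYP-D3(BJ)/def2-SVP the barrier, counted from the separated molecules, rises by 5.8 kcal/mol; both barriers are in electronic energy in the gas phase. In the third, from B3LYP-D3(BJ)/def2-SVP to ωB97X-D/def2-TZVP//B3LYP-D3(BJ)/def2-SVP the barrier, counted from the separated molecules, rises by 6.5 kcal/mol; both barriers are in electronic energy in the gas phase.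

Where does the step lead? The path shows a reaction energy that comes to -0.3 kcal/mol between the minima at the two ends of the path, in electronic energy at B3LYP-D3(BJ)/def2-SVP in the gas phase. It also shows a reaction energy that comes to -13.9 kcal/mol between the minima at the two ends of the path, in electronic energy at ωB97M-V/def2-TZVP//B3LYP-D3(BJ)/def2-SVP in the gas phase.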